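The question is this: for the step `CC(C)(C)/[CH:9]=[CH:1]\[CH2:4][B:6](C)C>>CC(C)(C)[C@H:9]([B:6](C)C)[CH:1]=[CH2:4]`, how high is the barrier, how long are the two changing boron-carbon bonds at the transition state, and where on the path does that transition state lie?

The forecaster could see the two structures, the bonds that change, the level and the medium, and it could see no number of the calculation. In the reactant B6 carries two methyl groups and sits on the methylene carbon C4, C1 is double-bonded to C9, and C9 bears the tert-butyl group. In the product B6 sits on C9, directly beside the tert-butyl group, and the double bond lies between C1 and C4, at the end of the chain. So B6-C9 forms and B6-C4 breaks, while C4-C1 rises to a double bond and C1-C9 drops to a single bond. As drawn, from left to right, this step is a 1,3-borotropic shift of an allylboron compound.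

The forecaster pictured a compact cyclic arrangement in which B6 would bridge C4 and C9. It reasoned that the empty p orbital on boron would let the bonding pair be shared across that bridge and would make the shift easy. The forecaster thought that the tert-butyl group beside C9 would stand in the way of the approaching boron and push the barrier up. From these two opposing effects it expected one definite barrier height. The forecaster argued that boron on a secondary carbon beside the tert-butyl group should cost energy. It also reasoned that a terminal alkene in place of an internal cis one should cost energy too. The forecaster concluded that the product would lie above the reactant and that the transition state would therefore be late. It expected both boron-carbon partial bonds to be stretched in a bridging geometry, with the forming bond B6-C9 the shorter of the two.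

The first part of the answer needs the energy convention. The level is ωB97M-V/def2-TZVP//B3LYP-D3(BJ)/def2-SVP in the gas phase and the energies are given in electronic energy with zero-point energy, unless something else is named; a barrier is counted from the minimum at the reactant end of the path. Two continuum calculations address the medium. Going from the gas phase to the SMD (solvation model based on density) continuum model of toluene at B3LYP-D3(BJ)/def2-SVP, in electronic energy, moves the barrier, counted from the reactant at its lowest located minimum, by 0.2 kcal/mol, which counts as about the same. Going from the gas phase to the SMD (solvation model based on density) continuum model of acetonitrile at B3LYP-D3(BJ)/def2-SVP, in electronic energy, moves the barrier, counted from the reactant at its lowest located minimum, by 0.1 kcal/mol, which counts as about the same. With the saddle point and the minima on both sides kept as optimised at B3LYP-D3(BJ)/def2-SVP, the barrier in electronic energy with zero-point energy above the minimum at the reactant end of the path in the gas phase comes to 19.3 kcal/mol at B3LYP-D3(BJ)/def2-SVP, 21.1 kcal/mol at B3LYP/6-31G(d), 18.0 kcal/mol at ωB97X-D/6-311+G(d,p), 16.2 kcal/mol at ωB97X-D/def2-SVP and 16.7 kcal/mol at ωB97M-V/def2-TZVP. The blind forecast of 16.0 kcal/mol for the barrier in electronic energy with zero-point energy above the minimum at the reactant end of the path at ωB97M-V/def2-TZVP//B3LYP-D3(BJ)/def2-SVP in the gas phase came out 0.7 kcal/mol too low, which counts as a hit. Across the step as a whole, the calculation reports a reaction energy in electronic energy with zero-point energy between the minima at the two ends of the path at ωB97M-V/def2-TZVP//B3LYP-D3(BJ)/def2-SVP in the gas phase that comes to 2.2 kcal/mol.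

The second part of the answer concerns the geometry, and the breaking bond comes up for inspection here. The optimised reactant has B6-C4 at 1.59 Å at the reactant end of the path, and the saddle point has B6-C4 at 1.79 Å at the transition state. The forecast of 2.30 Å for B6-C4 came out 0.51 Å too long. On the forming side, the product has B6-C9 at 1.59 Å at the product end of the path, and the saddle point has B6-C9 at 1.90 Å at the transition state. The forecast of 2.15 Å for B6-C9 came out 0.25 Å too long. Set side by side, B6-C9 at the transition state, 1.90 Å, is longer than B6-C4, 1.79 Å. The forecast that the forming bond would be the shorter of the two does not hold.

The third part asks how far along the path the saddle point lies. The bond orders are of Wiberg's kind, in the IAO basis and the charges are IAO charges, at B3LYP-D3(BJ)/def2-SVP. On boron the calculation has 0.35 e on B6 at the reactant end of the path, then 0.17 e on B6 at the transition state. At the old point of attachment the values are -0.38 e on C4 at the reactant end of the path and -0.32 e on C4 at the transition state. At the new one they are -0.15 e on C9 at the reactant end of the path and -0.16 e on C9 at the transition state. The two bonds to boron in the saddle point show B6-C9 with a bond order of 0.55 and B6-C4 with a bond order of 0.62. Within the carbon chain the computed orders are C4-C1 with a bond order of 1.24 and C1-C9 with a bond order of 1.28. Along the path the bonds change in one stage. B6-C9 has made 55% of its change in bond order at the transition state, and B6-C4 has made 38% of its change in bond order. At the transition state, B6-C4 is less advanced than B6-C9. The two forming and breaking bonds have made 46% of their change in bond order on average at the transition state. The blind forecast that the transition state would be late does not hold: the transition state is central.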